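Let us start with what is drawn on the board. The reactant is `C=[CH:8][CH2:4][C@@:9](N)(O)[NH:2]C`. C9 is a saturated carbon that carries four different things: an amino group, a hydroxy group, the methylamino nitrogen N2, and the methylene carbon C4. C4 in turn is joined to C8, the inner carbon of a terminal vinyl group. The products are `N[C:9](O)=[CH2:4]` and `C=[CH:8][NH:2]C`. Reading one side against the other, N2-C8 forms, C4-C8 breaks and C9-N2 breaks, while C9-C4 rises to a double bond. The reacting atoms N2, C9, C4 and C8 make up a ring of four atoms at the transition state.

What would one say from the drawing alone? We have a forecast made without any number. The forecaster reasoned that a ring this small should keep the bond changes from running evenly. It reasoned that the amino and hydroxy groups on C9 could take up the electron deficiency left when N2 departs. The forecaster thought that C4-C8 had nothing to help its rupture until the new double bond was already growing. It therefore expected C9-N2 to give way before N2-C8 closes, and it expected C4-C8 to go only after the nitrogen had engaged C8. The forecaster pictured a path in two stages through one saddle, cleavage and then recombination. It judged both products to be reasonably stable, and it expected the cost to lie in breaking the bond from carbon to nitrogen with nothing yet to pay for it. The saddle point should, in the forecaster's view, be central.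

Now we walk along the path. Two conventions before anything else: barriers are counted from the minimum at the reactant end of the path; unless something else is named they are given in electronic energy, in the gas phase, at B3LYP-D3(BJ)/def2-SVP; and bond orders are Wiberg bond orders in the IAO basis.

We go to the top of the path and look at all three bonds of the ring at once. In the calculation, 50% into the stretch of the path in which the bonds change, the electronic energy at B3LYP-D3(BJ)/def2-SVP in the gas phase stands at 68.9 kcal/mol above the minimum at the reactant end of the path; N2-C8 is 1.57 Å long (bond order 0.81), C4-C8 is 1.61 Å long (0.86), C9-N2 is 2.06 Å long (0.37). That is also where the saddle sits: the transition state comes at 50% of the stretch of the path in which the bonds change. On its position, the blind forecast that the transition state would be central holds: judged by how far the bond changes have come, the transition state is central.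

How high is that top? The path's own level gives a 68.9 kcal/mol barrier in electronic energy above the minimum at the reactant end of the path at B3LYP-D3(BJ)/def2-SVP in the gas phase. A single-point energy on the same geometry yields a 73.5 kcal/mol barrier in electronic energy above the minimum at the reactant end of the path at ωB97M-V/def2-TZVP//B3LYP-D3(BJ)/def2-SVP in the gas phase. As to the height, the blind forecast of 42.0 kcal/mol for the barrier in electronic energy above the minimum at the reactant end of the path at B3LYP-D3(BJ)/def2-SVP in the gas phase came out 26.9 kcal/mol too low.

Next we ask about the sequence, and the bond to watch is the one between the two carbons. Along the path C4-C8 lags behind N2-C8. The same question can be put for the bond that lets the nitrogen go: along the path C4-C8 lags behind C9-N2. For the two bonds at nitrogen, the blind forecast that C9-N2 would change before N2-C8 along the path has the numbers leaning against it: the bond orders at the saddle put N2-C8 ahead, though the lead is not large enough on every measure for a firm call.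

Does the path pause anywhere between these events? The forecast that the path would run in two stages does not hold: the path has a single stage.

What remains is to look at the product end, where the two fragments are parting and the distances across the former ring are what to read. There, 98% into the stretch of the path in which the bonds change, the electronic energy at B3LYP-D3(BJ)/def2-SVP in the gas phase stands at 37.7 kcal/mol above the minimum at the reactant end of the path; N2-C8 is 1.41 Å long (bond order 1.07), C4-C8 is 2.27 Å long (0.13), C9-N2 is 2.56 Å long (0.01).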